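The forecaster thought of the new ring as soon as the structures came into view. The step as drawn is `F[C:6]([CH:3]=[CH2:4])=[CH2:5].N#C/[CH:2]=[CH:9]\C#N>>N#C[C@H:2]1[CH2:4][CH:3]=[C:6](F)[CH2:5][C@H:9]1C#N`. As drawn, from left to right, this step is a Diels-Alder reaction. Partner A is `[CH2:4]=[CH:3][C:6](=[CH2:5])F`, which bears C3, C4, C5 and C6, and partner B is `N#C/[CH:2]=[CH:9]\C#N`, which bears C2 and C9. In the drawing, C4 and C5 are the methylene ends of partner A, C3 and C6 are its inner carbons, and C6 carries the fluorine atom. Partner B has a cyano group on each of C2 and C9, and the two groups stand cis across the double bond. Two bonds form, C4-C2 and C5-C9, so a six-membered ring closes. In that ring C3-C6 rises to a double bond, and C4-C3, C6-C5 and C2-C9 each drops to a single bond.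

The forecaster reasoned that the two cyano groups should make partner B strongly electron-poor and so bring the barrier down. It reasoned as well that the loss of entropy on bringing two molecules together should add to the free-energy barrier. The forecaster concluded that the barrier should stay high even with the cyano groups in place. The forecaster thought of fluorine on C6 as a weak pi donor that should slightly raise the electron density of partner A, chiefly at C5. The forecaster inferred that C5-C9 should be the shorter forming bond and that C4-C2 should stay a little longer. The forecaster expected a small gap between the two lengths. Both forming bonds should be long at the saddle point, with the new ring still distant from its final geometry. The forecaster judged that such a saddle point would be central on the path.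

The opening question for the calculation is the height of the climb. Barriers are counted from the separated molecules; unless something else is named they are given in free energy (low modes after Grimme, 1 M), in the gas phase, at ωB97M-V/def2-TZVP//B3LYP-D3(BJ)/def2-SVP. Keeping the structures of the saddle point and of the minima on both sides as B3LYP-D3(BJ)/def2-SVP gave them, the barrier in free energy (low modes after Grimme, 1 M) above the separated molecules in the gas phase is 26.5 kcal/mol at B3LYP-D3(BJ)/def2-SVP, 26.3 kcal/mol at PBE0-D3(BJ)/def2-TZVP, 30.1 kcal/mol at ωB97X-D/def2-SVP, 33.0 kcal/mol at ωB97X-D/def2-TZVP and 32.2 kcal/mol at ωB97M-V/def2-TZVP. The blind forecast of 27.0 kcal/mol for the barrier in free energy (low modes after Grimme, 1 M) above the separated molecules at ωB97M-V/def2-TZVP//B3LYP-D3(BJ)/def2-SVP in the gas phase lies 5.2 kcal/mol under the calculated value. The step as a whole comes with a reaction energy in free energy (low modes after Grimme, 1 M) between the separate, relaxed molecules of the two sides at ωB97M-V/def2-TZVP//B3LYP-D3(BJ)/def2-SVP in the gas phase that comes to -31.2 kcal/mol.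

The geometry of the saddle point comes next. The optimised structure has a single imaginary frequency of 490i cm-1. Along the path the bonds change in one stage. For the bond between C4 and C2, the computed saddle point has C4-C2 at 2.29 Å at the transition state. The forecast of 2.30 Å for C4-C2 is 0.01 Å longer than the calculated value and counts as a hit. At the opposite end of the forming ring, the structure has C5-C9 at 2.22 Å. The forecast of 2.22 Å for C5-C9 is exactly the calculated value and counts as a hit. The product ring holds these bonds with C4-C2 at 1.54 Å at the product end of the path and C5-C9 at 1.54 Å.

For the remaining figures, by bond order is meant the Wiberg bond order in the IAO basis, by charge the IAO charge, at B3LYP-D3(BJ)/def2-SVP. The forming pair shows a C4-C2 bond order of 0.33 at the transition state and a C5-C9 bond order of 0.37. Within partner A the saddle point has a C3-C6 bond order of 1.33, a C4-C3 bond order of 1.52 and a C6-C5 bond order of 1.44. Partner B contributes a C2-C9 bond order of 1.39. Charge has moved as well: partner A has given up 0.19 e of charge at the transition state, and partner B has taken up 0.19 e of charge at the transition state. The two forming bonds have made 35% of their change in bond order on average at the transition state. The blind forecast that the transition state would be central does not hold: this is an early transition state.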